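Let us put both reactants on the board and read them as drawn. The first is `N=[C:4]=[CH2:2]`: a terminal methylene carbon C2, double-bonded to the central carbon C4, which is in turn double-bonded to a nitrogen that bears one hydrogen. The second is `[CH3:9][CH2:7][OH:8]`: a methyl carbon C9, a methylene carbon C7 next to it, and the hydroxyl oxygen O8 on C7. The same two molecules can react in two ways, and in both the reacting atoms form a ring of six.

Channel 1 is `N=[C:4]=[CH2:2].[CH3:9][CH2:7][OH:8]>>[CH2:9]=[CH2:7].[H]/N=[C:4](\[OH:8])[CH3:2]`. Here C4-O8 forms and C2-H9 forms, while O8-C7 breaks and H9-C9 breaks. C9-C7 rises to a double bond and C2-C4 drops to a single bond. The products are `C=C` and `[H]/N=C(/C)O`.

Channel 2 is `N=[C:4]=[CH2:2].O[CH2:7][CH3:9]>>[H]/N=[CH:4]/[CH3:2].O[CH:7]=[CH2:9]`. The hydroxyl group now stands outside the ring. C2-H7 forms and C4-H9 forms, while H7-C7 breaks and H9-C9 breaks. C7-C9 rises to a double bond and C2-C4 drops to a single bond. The products are `[H]/N=C/C` and `C=CO`.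

What would one say from the drawings alone? The forecaster reasoned that the central carbon invites a nucleophile and that the terminal carbon wants a proton-like hydrogen. It reasoned that channel 1 offers just this pairing, with oxygen going to the central carbon and keeping a strong bond to carbon throughout. The forecaster thought that the hydroxyl lone pair would stabilise the product of channel 1 by conjugation. In channel 2, the forecaster argued that neither carbon-bound hydrogen is especially acidic or hydridic, and that the central carbon would receive a hydrogen where it would want a nucleophile. The forecaster expected that channel 1 would have the lower barrier by a clear margin.

Now we turn to the saddle points. A word on terms: by bond order is meant the Wiberg bond order in the IAO basis, by charge the IAO charge, at B3LYP-D3(BJ)/def2-SVP on the data set's geometries. On where the two saddle points lie, the transition state is central in both channels. In channel 1 we ask about the bonds to oxygen against the bonds to the hydrogen: at the transition state of channel 1, C2-H9 is less advanced than C4-O8, and O8-C7 is further along than H9-C9 at the transition state of channel 1. In channel 2 there are two hydrogens to compare: at the transition state of channel 2, C4-H9 is less advanced than C2-H7, and at the transition state of channel 2, H9-C9 is less advanced than H7-C7. On how evenly the bonds change, the synchronicity at the transition state of channel 1, 0.61, is smaller than that at the transition state of channel 2, 0.78. On the average progress, the mean share of their change in bond order that the four forming and breaking bonds have made at the transition state of channel 1, 42%, and that at the transition state of channel 2, 47%, are about the same.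

Now we need energies, and for them a convention: energies are given in electronic energy at B3LYP-D3/TZVP in the gas phase, unless something else is named, and a barrier is counted from the separate reactants, each as the data set optimised it on its own. The energies are the RGD1 data set's own, at B3LYP-D3/TZVP; the set assigned each saddle point to its reaction with a trained classifier and reports no path followed from any of them at a DFT level; bond orders and charges are ours, at B3LYP-D3(BJ)/def2-SVP on the data set's geometries. On the two product sides, the reaction energy in electronic energy at B3LYP-D3/TZVP in the gas phase (between the molecules of the two sides, each as the data set optimised it on its own) on channel 2, -4.9 kcal/mol, is higher than that on channel 1, -19.6 kcal/mol. On the barriers, the blind forecast that channel 1 would have the lower barrier holds: the barrier in electronic energy at B3LYP-D3/TZVP in the gas phase (above the separate reactants, each as the data set optimised it on its own) on channel 1, 52.4 kcal/mol, is lower than that on channel 2, 54.7 kcal/mol. On the size of the gap, the blind forecast of 12.0 kcal/mol for the gap by which channel 1 would lie below the other, both barriers taken in electronic energy at B3LYP-D3/TZVP in the gas phase (above the separate reactants, each as the data set optimised it on its own), came out 9.7 kcal/mol too large. In the calculation, the barrier in electronic energy at B3LYP-D3/TZVP in the gas phase (above the separate reactants, each as the data set optimised it on its own) of channel 2 lies 2.3 kcal/mol above that of channel 1. No winner is named among these channels: the data set holds further channels from this reactant that are not told here.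

The two carbons of the cumulene remain to be looked at. At the central carbon, the charge on C4 at the transition state of channel 1, 0.30 e, is more positive than that at the transition state of channel 2, 0.09 e. Does the charge on the terminal carbon go along with the barrier here? In this pair the lower barrier in electronic energy at B3LYP-D3/TZVP in the gas phase goes with the more negative charge on C2 at the transition state.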